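The forecaster thought of the two ends of the alkyne on seeing `Fc1ccc([N:5]=[N+:6]=[N-:9])cc1.c1cncc(C[C:7]#[CH:2])c1>>Fc1ccc(-[n:5]2[n:6][n:9][c:7](Cc3cccnc3)[cH:2]2)cc1`. As drawn, from left to right, this step is a 1,3-dipolar cycloaddition of an azide to an alkyne. Partner A is `[N-:9]=[N+:6]=[N:5]c1ccc(F)cc1`, which bears N5, N6 and N9, and partner B is `[CH:2]#[C:7]Cc1cccnc1`, which bears C2 and C7.

I read the drawing step by step. C2 bears only a hydrogen. C7 bears the pyridylmethyl group. N5 bears the fluorophenyl ring. N5-C2 and N9-C7 are the bonds that must form. The product holds a five-membered ring.

Now I follow the forecast. The forecaster reasoned that the terminal carbon C2 would be the more accessible end. It judged that the internal carbon C7 would be harder to reach. The forecaster expected N5-C2 to be the shorter of the two new bonds at the transition state, with N9-C7 the longer.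

Next comes the cost. The forecaster thought the azide would have to bend before the new bonds could engage. It thought the alkyne would have to leave linearity too. It reasoned that this distortion would be the main part of the barrier. It assumed that neither the fluorophenyl group nor the pyridylmethyl group would activate the partners strongly. It concluded that the step should be intrinsically slow.

One question remains, the look of the saddle point. The forecaster pictured a ring still open with both fragments clearly bent. It concluded that the transition state would be central.

I write that down and open the calculation. I begin by checking the saddle point itself. It carries a single imaginary frequency of 391i cm-1.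

Then the distances, one bond at a time. I start at the terminal carbon. The optimised structure has N5-C2 measuring 2.20 Å at the transition state. The forecast of 2.18 Å for N5-C2 was 0.02 Å too short, which counts as a hit.

I move to the substituted carbon. At C7 I find N9-C7 measuring 2.16 Å. The forecast of 2.30 Å for N9-C7 was 0.14 Å too long, which counts as a hit. N9-C7 at the transition state, 2.16 Å, is shorter than N5-C2, 2.20 Å.

For scale I go to where the ring is finished. There I find N5-C2 measuring 1.36 Å at the product end of the path and N9-C7 measuring 1.37 Å.

Now the look of the saddle point. The bond orders are of Wiberg's kind, in the IAO basis and the charges are IAO charges, at B3LYP-D3(BJ)/def2-SVP. The new bonds stand at an N5-C2 bond order of 0.27 at the transition state and an N9-C7 bond order of 0.30. Inside the azide and the alkyne I find an N6-N9 bond order of 2.11 and a C2-C7 bond order of 2.53. The two forming bonds have made 22% of their change in bond order on average. The blind forecast that the transition state would be central does not hold: this is an early transition state.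

Only now do I ask for energies. Unless something else is named, an energy here is an electronic energy at ωB97M-V/def2-TZVP on geometries from B3LYP-D3(BJ)/def2-SVP in the gas phase and a barrier is counted from the complex of the two partners.

I start with what it costs to bring each partner to its saddle-point shape. The electronic distortion energy of partner B at B3LYP-D3(BJ)/def2-SVP in the gas phase, 7.9 kcal/mol, is smaller than that of partner A, 19.2 kcal/mol. Against that cost stands an electronic interaction energy of -12.7 kcal/mol between the two distorted partners at the transition state at B3LYP-D3(BJ)/def2-SVP in the gas phase.

I note the whole path too. It closes with a -67.7 kcal/mol reaction energy at ωB97M-V/def2-TZVP//B3LYP-D3(BJ)/def2-SVP in the gas phase, in electronic energy, between the minima at the two ends of the path.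

Two barriers remain. The calculation arrives at a barrier of 14.5 kcal/mol at B3LYP-D3(BJ)/def2-SVP in the gas phase, in electronic energy, above the separated molecules. The number I have been working toward is a barrier of 25.4 kcal/mol at ωB97M-V/def2-TZVP//B3LYP-D3(BJ)/def2-SVP in the gas phase, in electronic energy, above the complex of the two partners. The blind forecast of 27.5 kcal/mol for the barrier in electronic energy above the complex of the two partners at ωB97M-V/def2-TZVP//B3LYP-D3(BJ)/def2-SVP in the gas phase was 2.1 kcal/mol too high.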